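`c1ccc([N-:5][N+:2]#[CH:6])cc1.CO[CH:4]=[CH2:3]`

Five atoms make up the ring in which the bonds change, C6, N2 and N5 of one molecule and C4 and C3 of the other, in the reaction `c1ccc([N-:5][N+:2]#[CH:6])cc1.CO[CH:4]=[CH2:3]>>CO[C@@H:4]1[CH:6]=[N:2][N:5](c2ccccc2)[CH2:3]1`. The step drawn here, read from left to right, is a 1,3-dipolar cycloaddition of a nitrile imine to an alkene. The left side holds two molecules. The nitrile imine `[CH:6]#[N+:2][N-:5]c1ccccc1` is a chain of three reacting atoms: C6 bears one hydrogen, N2 carries a formal positive charge, and N5 carries a formal negative charge and a phenyl group. The partner `[CH2:3]=[CH:4]OC` is methyl vinyl ether, in which C4 bears the methoxy group and C3 is a methylene end. The right side holds one molecule, `CO[C@@H:4]1[CH:6]=[N:2][N:5](c2ccccc2)[CH2:3]1`, a neutral five-membered ring with two adjacent nitrogens. Two bonds are new on this side. C6-C4 forms between the hydrogen-bearing end of the nitrile imine and the methoxy-bearing carbon. N5-C3 forms between the phenyl-bearing nitrogen and the methylene end. C4-C3 drops to a single bond, and C6-N2, drawn triple on the left, is a double bond on the right. No pair of drawn neighbours comes apart. The formal charges on N2 and N5 are gone from the right side. C4 is a stereocentre in the product, drawn in one configuration. A single level serves throughout, B3LYP-D3(BJ)/def2-SVP in the gas phase, for geometries and harmonic frequencies too; throughout this class two molecules become one; the two reaction energies told here are taken between the separate, relaxed molecules of the two sides, as the product side's energy less the reactant side's. For this step the calculation gives a reaction energy of -58.6 kcal/mol in electronic energy and of -53.5 kcal/mol with zero-point energy: its correction is +5.1 kcal/mol. Every vibration keeps some energy even at absolute zero, its zero-point energy; two molecules end as one, so free motion has turned into further vibrations, and the product side holds more zero-point energy. Whatever the class, over 22,029 computed steps in which two molecules become one, the largest with 28 non-hydrogen atoms, the median of the corrections is +4.5 kcal/mol and four in five fall between +3.4 kcal/mol and +5.6 kcal/mol; without a class to go by, the estimate is the electronic reaction energy plus 4.5 kcal/mol, give or take 1.1 kcal/mol. That margin comes from the classes counted, most of them cycloadditions, and holds less often outside them. Counting this class alone, 324 steps give a median correction of +5.7 kcal/mol, four in five between +4.5 kcal/mol and +6.3 kcal/mol; the step told here stands inside that range. To estimate the reaction energy with zero-point energy of a further step of this class, add 5.7 kcal/mol to its electronic reaction energy and allow 1.2 kcal/mol (how far that range reaches from its median); it is the correction's spread that the margin measures: how accurate the reaction energy is at this level is another matter. Here the rule by the count of molecules yields -54.1 kcal/mol and the calculation -53.5 kcal/mol: a gap of 0.6 kcal/mol, inside that rule's margin of 1.1 kcal/mol. With the class's median instead, -58.6 kcal/mol plus 5.7 kcal/mol makes -52.9 kcal/mol, 0.6 kcal/mol away from the computed -53.5 kcal/mol, inside the class's margin of 1.2 kcal/mol; the two estimates are equally close.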